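Which bonds change in this step, and how high is its barrier?

Let us take it from the structures: `COC(=O)[N-:1]/[N+:7](C)=[N:6]/C.FC(F)(F)[C:9]#[CH:5]>>COC(=O)[N:1]1[N:7](C)[N:6](C)[C:9](C(F)(F)F)=[CH:5]1`. The step drawn here, read from left to right, is a 1,3-dipolar cycloaddition of an azimine to an alkyne.

Start with what sits on the reacting atoms. The azimine `C/[N:6]=[N+:7](\C)[N-:1]C(=O)OC` is a chain of three nitrogens, N1, N7 and N6. N1, at one end, carries the formal negative charge and bears a methoxycarbonyl group, an ester group joined to the nitrogen through its carbonyl carbon. N7, in the middle, carries the formal positive charge and bears a methyl group. N6, at the other end, bears a methyl group as well and is joined to N7 by a double bond, while N7-N1 is drawn as a single bond. The alkyne `[CH:5]#[C:9]C(F)(F)F` reacts through the two carbons of its triple bond. C9 bears the trifluoromethyl group and C5 bears one hydrogen. The two ends of the alkyne carry different groups, and so do the two ends of the nitrogen chain.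

Which end meets which can be read off the labels. N6-C9 forms, joining the end of the chain with the methyl group to the carbon with the trifluoromethyl group. N1-C5 forms, joining the end with the ester group to the carbon with the hydrogen. N6-N7 drops to a single bond, and C9-C5 drops to a double bond. N7-N1 is drawn single on both sides of the arrow.

What is new in the product `COC(=O)N1C=C(C(F)(F)F)N(C)N1C` is a ring of five atoms, three nitrogens and two carbons, and it carries no formal charge. Each ring atom keeps the group it bore in the reactants.

Gas phase, electronic energies, barriers from the complex of the two partners; the geometries come from B3LYP-D3(BJ)/def2-SVP. Counted from the separated molecules this step's barrier at B3LYP-D3(BJ)/def2-SVP is 0.7 kcal/mol: the two first bind to a complex 13.6 kcal/mol below them, and it is from that complex that the climb to the saddle point starts; so the barriers here count from it. The depth of the complex is no sharp number here: in a double-zeta basis close partners borrow each other's basis functions, and that lowers both the complex and the transition state by a few kcal/mol against the separated molecules. This step's barrier is 14.3 kcal/mol at B3LYP-D3(BJ)/def2-SVP and 15.5 kcal/mol at ωB97M-V/def2-TZVP: it moves by +1.2 kcal/mol. Of its class 304 steps are computed alike: for them that move has a median of +3.1 kcal/mol, and eight of ten lie between +1.9 kcal/mol and +4.6 kcal/mol: this step lies under the lower end of that span. Add the class's median to a barrier at B3LYP-D3(BJ)/def2-SVP: in eight of ten or more of these steps the sum lay within 1.5 kcal/mol of the barrier at ωB97M-V/def2-TZVP; on a next step of the class allow for as much. For this step the sum did not come within the allowance: 17.4 kcal/mol, 1.9 kcal/mol from its barrier at ωB97M-V/def2-TZVP; without the median added the miss is 1.2 kcal/mol; this step is itself among the 304 steps counted.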